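The azide `N#CC[N:4]=[N+:7]=[N-:9]` carries a cyanomethyl group on N4, with the methylene carbon standing between N4 and the cyano group. N4 is joined to N7, which bears a formal positive charge, and N7 is joined to N9, which bears a formal negative charge. In the alkene `C[C:8](C)=[CH:5]C=O`, the carbon-carbon double bond links C8 and C5: C8 carries two methyl groups, while C5 carries one hydrogen and an aldehyde group. The step as drawn is `N#CC[N:4]=[N+:7]=[N-:9].C[C:8](C)=[CH:5]C=O>>C[C:8]1(C)[N:4](CC#N)[N:7]=[N:9][C@H:5]1C=O`. The step drawn here, read from left to right, is a 1,3-dipolar cycloaddition of an azide to an alkene.

The two ends of the azide chain, N4 and N9, are the atoms that bond to the alkene carbons. The N4-C8 bond forms between the end bearing the cyanomethyl group and the carbon bearing the two methyl groups. The N9-C5 bond forms between the negatively charged end and the carbon bearing the aldehyde group. N4-N7 drops to a single bond, and C8-C5 drops to a single bond. N7-N9 is drawn as a double bond on both sides of the equation. The cyano group, the aldehyde group and the two methyl groups stay on their atoms as drawn, and their own bonds are not among those that change. New in `C[C:8]1(C)[N:4](CC#N)[N:7]=[N:9][C@H:5]1C=O` is a five-membered ring of C8, N4, N7, N9 and C5, drawn with formal charges on none of its atoms. N4 now bears three single bonds, and C5 is a stereocentre, drawn as one configuration.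

Counted from the separated molecules: electronic energies, gas phase, geometries from B3LYP-D3(BJ)/def2-SVP throughout. From M06-2X/def2-TZVP to ωB97M-V/def2-TZVP this step's barrier goes from 20.2 kcal/mol to 17.7 kcal/mol: by -2.5 kcal/mol. Over 443 steps of the class, computed alike, that change has a median of -2.4 kcal/mol; its middle eight tenths run from -2.7 kcal/mol to -1.9 kcal/mol: this step lies inside that span. A next step of this class computed alike: its barrier at M06-2X/def2-TZVP plus the class's median, give or take 0.5 kcal/mol, is what to expect at ωB97M-V/def2-TZVP: it held in eight of ten or more of these steps. Tried on this step: 17.8 kcal/mol expected, 17.7 kcal/mol found at ωB97M-V/def2-TZVP: off by 0.1 kcal/mol, inside the allowance.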